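`[CH2:4]1[CH2:1][CH:5]([CH2:2][CH2:7][N:6]1Cc1nc2c(cccc2)[nH]1)[c:3]1[n+]([O-])cccc1`

We start with the groups around the moving ring: a pyridine oxide ring joined to C5 through C3, and a benzimidazolylmethyl arm on N6. The oxide oxygen sits on the ring nitrogen next to C3, and a single methylene links N6 to the benzimidazole, whose ring keeps a hydrogen on one nitrogen. Here is the whole molecule: `[CH2:4]1[CH2:1][CH:5]([CH2:2][CH2:7][N:6]1Cc1nc2c(cccc2)[nH]1)[c:3]1[n+]([O-])cccc1`. We follow the ring C2-C7-N6-C4-C1-C5, closed by the bond from C5 back to C2. No bond forms or breaks: this is a piperidine ring passing out of its chair. C3 on C5 is equatorial in the starting chair. Coordinates and energies were computed with OrbMol v2, which is a neural network potential.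

The forecaster first treated the ring as an ordinary saturated amine and took the usual cost of leaving a chair as the baseline, with staggering lost around several bonds on the way up and partial eclipsing left in the twist-boat end. Nitrogen at N6 was thought to trim both energies a little, through softer torsions, a lone pair in place of an axial hydrogen, and the freedom to invert. The aromatic oxide ring on C5 and the arm on N6 were expected to add little, since a twist-boat offered each a pseudo-equatorial seat. The special feature was the pair of polar ends, the oxide oxygen as acceptor and the benzimidazole ring hydrogen as donor, which a boat might bring together across the ring in flagpole fashion to give a folded hydrogen-bonded form in the gas phase. That fold needed a specific arm arrangement, so the forecaster credited it only in part. The barrier was left near the normal value, and the end state was placed slightly below its normal value.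

Now we walk the calculated path, watching the ring as a whole and then N6. From the chair the ring moves to a boat-like form. The potential mimics ωB97M-V in def2-TZVPD. The total pucker of the ring moves from 0.54 Å through 0.55 Å in the transition structure to 0.72 Å. At the transition state the angle sum at N6 comes to 347°; it is about 345° in the chair and about 345° in the boat-like form. The zero is the starting form, with gas-phase electronic energy. Leaving the chair, we climb a barrier of 10.6 kcal/mol. The path started from one initial conformer. The guess of 10.0 kcal/mol for the barrier was 0.6 kcal/mol too low. The step ends 3.5 kcal/mol above its start, and the path also gives a barrier of 7.1 kcal/mol for the way back. For end minus start the guess came to 4.5 kcal/mol, 1.0 kcal/mol too high. Other ways out of this chair, and the other chair, were not computed.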